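Student: how do I work out, from the drawn structures alone, what the saddle point of this rearrangement looks like and how high it stands?

Let me set the problem as it is given. The step is `C/[N:7]=[C:5](/C)C[CH2:9][CH:2]=O>>C[N:7]([CH:2]=O)[C:5]1(C)C[CH2:9]1`. Asked for are the barrier and, at the transition state, the lengths of the three bonds that form or break. On the convention: what follows is electronic energy at B3LYP-D3/TZVP in the gas phase wherever nothing else is named, with each barrier counted from the reactant as the data set optimised it on its own. The RGD1 data set gives the energies, at B3LYP-D3/TZVP; ours, on the set's geometries, are the bond orders and charges, at B3LYP-D3(BJ)/def2-SVP; the set assigned the saddle point to this reaction with a trained classifier, and it reports no path followed from it at a DFT level.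

Begin with the structures. The reactant `C/[N:7]=[C:5](/C)C[CH2:9][CH:2]=O` is an open chain. At one side is the imine, with N7 doubly bonded to C5 and a methyl group on each of these two atoms. From C5 a methylene group runs to C9, and C9 carries the aldehyde carbon C2. The product `C[N:7]([CH:2]=O)[C:5]1(C)C[CH2:9]1` holds a three-membered ring made of C5, that methylene carbon and C9, and the formyl group sits on N7. Setting the two drawings side by side gives the list of changes. C9-C5 forms, which makes the small ring. C2-N7 forms, which makes the amide link. C9-C2 breaks. C5-N7 drops to a single bond. The four reacting atoms C9, C5, N7 and C2 form a ring of four atoms at the transition state.

Now, what would one expect without a computer? The forecaster reasoned that the lone pair on N7 is the nucleophile and, mistakenly, that the chain lets it reach C2 with ease; in the drawn Z imine that lone pair points away from the chain. Assuming that easy reach, the forecaster thought that the aldehyde carbon takes up the nitrogen readily, so it expected C2-N7 to be close to a finished bond at the saddle point. The costly part, in the forecaster's view, was the shift of C9 from C2 to C5 while the small ring closes. The forecaster argued that nothing stabilises the new ring bond, so C9-C5 should still be long. For the height, the forecaster expected a value typical of rearrangements that change several bonds at once and build a small ring.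

Turn to the geometry. The calculation gives lengths of 2.00 Å for C9-C5 and 1.72 Å for C2-N7 and 2.04 Å for C9-C2 at the transition state. On the ring-closing bond: the forecast of 2.15 Å for C9-C5 was 0.15 Å too long, which counts as a hit. On the bond to nitrogen: the forecast of 1.62 Å for C2-N7 was 0.10 Å too short, which counts as a hit.

How far has each bond changed? A word on terms: by bond order is meant the Wiberg bond order in the IAO basis, by charge the IAO charge, at B3LYP-D3(BJ)/def2-SVP on the data set's geometries. The calculation gives C9-C5 with a bond order of 0.28 at the transition state and C2-N7 with a bond order of 0.59. The breaking bond appears as C9-C2 with a bond order of 0.48, and the imine bond as C5-N7 with a bond order of 1.23. On the shares of change: C9-C5 stands at 28% of its change in bond order, C2-N7 stands at 48% of its change in bond order, and C9-C2 stands at 52% of its change in bond order. By this measure C2-N7 is less far along than the nearly finished bond that the forecaster expected. For the formyl carbon's two bonds: C9-C2 and C2-N7 are about equally far along at the transition state. On the whole, the transition state is central.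

Now the height. The calculation gives a 70.3 kcal/mol barrier in electronic energy at B3LYP-D3/TZVP in the gas phase (above the reactant as the data set optimised it on its own). On that figure: the blind forecast of 48.0 kcal/mol for the barrier in electronic energy at B3LYP-D3/TZVP in the gas phase (above the reactant as the data set optimised it on its own) was 22.3 kcal/mol too low. For the balance of the two sides the calculation gives a -2.7 kcal/mol reaction energy in electronic energy at B3LYP-D3/TZVP in the gas phase (between the molecules of the two sides, each as the data set optimised it on its own). The back reaction has a reverse barrier in electronic energy at B3LYP-D3/TZVP in the gas phase (above the product as the data set optimised it on its own) that comes to 73.0 kcal/mol.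

The answer: a barrier of 70.3 kcal/mol in electronic energy at B3LYP-D3/TZVP in the gas phase (above the reactant as the data set optimised it on its own); C9-C5 at 2.00 Å and C2-N7 at 1.72 Å and C9-C2 at 2.04 Å at the transition state.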